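The forecaster in this case could see the structures, the bonds that change, the level and the medium, and it could see no number of the calculation. The reaction as drawn is `C[NH:3]/[N:2]=[C:8](/N)[CH:7]=O>>C[NH:3][CH:7]=O.N[C:8]#[N:2]`. In the reactant, N3 bears the methyl group and is joined to N2, and N2 is double-bonded to C8. C8 also carries an amino group and is joined to C7, the formyl carbon. In the products, N3 is bonded to C7, while C8 keeps its amino group and stands in a triple bond to N2. Two bonds break, N3-N2 and C8-C7, and one forms, N3-C7.

The forecaster pictured N3 leaving N2 and attaching itself to C7 across a ring of four atoms. It reasoned that the lone pair on N3 should make it a good nucleophile toward C7 from within the molecule. The forecaster argued that the amino group on C8 should push electron density into the forming triple bond. Against this help it expected the four-centre geometry to exact a cost. N3 would have to approach C7 at a poor angle for addition to a carbonyl group. C8 would have to pass from trigonal to linear while still holding onto C7. The forecaster judged that four-centre migrations of this type should be demanding, and it settled on its estimate of the barrier from there.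

For the geometry, the forecaster expected C8-C7 and N3-N2 to be stretched beyond normal single bonds and still unbroken at the transition state. It reasoned that N3-N2 should give way readily as the weaker bond. The forecaster argued that simultaneous and partial bond making and breaking should place the transition state centrally on the path, neither reactant-like nor product-like.

The calculation speaks to each of these items in turn, beginning with the energies. For what comes next, unless something else is named, an energy here is an electronic energy at ωB97M-V/def2-TZVP on geometries from B3LYP-D3(BJ)/def2-SVP in the gas phase, and a barrier is counted from the minimum at the reactant end of the path. Across the step, the calculation has a -36.3 kcal/mol reaction energy in electronic energy between the minima at the two ends of the path at ωB97M-V/def2-TZVP//B3LYP-D3(BJ)/def2-SVP in the gas phase. The climb on the way there comes out as a barrier of 50.5 kcal/mol in electronic energy above the minimum at the reactant end of the path at ωB97M-V/def2-TZVP//B3LYP-D3(BJ)/def2-SVP in the gas phase. The blind forecast of 48.0 kcal/mol for the barrier in electronic energy above the minimum at the reactant end of the path at ωB97M-V/def2-TZVP//B3LYP-D3(BJ)/def2-SVP in the gas phase was 2.5 kcal/mol too low.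

The geometry along the path comes next. The carbon-carbon link shows a C8-C7 distance of 1.48 Å at the reactant end of the path, and then a C8-C7 distance of 1.65 Å at the transition state. The forecast of 1.95 Å for C8-C7 was 0.30 Å too long. The link between the two nitrogens shows an N3-N2 distance of 1.35 Å at the reactant end of the path, and then an N3-N2 distance of 2.04 Å at the transition state. The forecast of 1.85 Å for N3-N2 was 0.19 Å too short. The forming bond shows an N3-C7 distance of 1.53 Å, and then an N3-C7 distance of 1.34 Å at the product end of the path.

Distances alone leave open how far each bond has travelled, and bond orders address that question. Here the bond orders are of Wiberg's kind, in the IAO basis and the charges are IAO charges, at B3LYP-D3(BJ)/def2-SVP. The saddle point has N3-C7 with a bond order of 0.84 at the transition state, C8-C7 with a bond order of 0.69 and N3-N2 with a bond order of 0.48. The fourth changing bond stands as C8-N2 with a bond order of 1.88. Of the two breaking bonds, the bond order of N3-N2 at the transition state, 0.48, is smaller than that of C8-C7, 0.69. Measured against the ends of the path, N3-C7 has covered 63% of the way to its product bond order at the transition state, and N3-N2 has covered 59% of the way to its product bond order. For the carbon-carbon link, C8-C7 has covered 33% of the way to its product bond order. N3-C7 is further along than C8-C7 at the transition state, and N3-N2 is further along than C8-C7 at the transition state. The calculation also assigns a synchronicity of 0.82 at the transition state. The three forming and breaking bonds have made 52% of their change in bond order on average at the transition state. The blind forecast that the transition state would be central holds: this is a central transition state.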